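Notes to self on the ring opening of `CNC12C=CN1O2` to `CNc1ccno1`, labelled as `CN[C:4]12O[N:6]1[CH:7]=[CH:5]2>>CN[c:4]1o[n:6][cH:7][cH:5]1`.

Start with what is drawn. C4 carries the methylamino group and is bonded to the ring oxygen, to N6 and to C5. N6 is bonded to the same oxygen, to C4 and to C7. C4, the oxygen and N6 make a three-membered ring. C4, N6, C7 and C5 make a four-membered ring that holds the C7-C5 double bond. The two rings share C4-N6, and that is the one bond that breaks. Once it is gone, the oxygen, N6, C7, C5 and C4 are left as a five-membered ring, still with the methylamino group on C4.

Now what one would expect from the drawings alone. The forecaster reasoned that the shared bond is a weak one, and that cutting it removes both small rings at once. It reasoned that the lone pair of the methylamino nitrogen could support C4 while the bond stretches. The forecaster thought that nothing has to rotate or migrate, so the path should run through one transition state in a single go. The forecaster argued that the product ring should be a great deal more stable than the bicycle, so the transition state should come early. The barrier was expected to be small, though the forecaster assumed some electronic reorganisation would still have to be paid for.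

On to the calculation. Conventions for everything below: the level is B3LYP-D3(BJ)/def2-SVP in the gas phase and the energies are given in electronic energy, unless something else is named; a barrier is counted from the minimum at the reactant end of the path. Also, bond orders are Wiberg bond orders in the IAO basis and charges are IAO charges.

The only thing worth watching along the path is the separation of the two bridgehead atoms and the energy that goes with it. Near the reactant end, 2% into the stretch of the path in which the bonds change, the electronic energy at B3LYP-D3(BJ)/def2-SVP in the gas phase stands at 1.2 kcal/mol above the minimum at the reactant end of the path; C4-N6 is 1.52 Å long (bond order 0.80).

Next question: where does the top of the path lie? In the calculation, the transition state comes at 56% of the stretch of the path in which the bonds change. On that location, the blind forecast that the transition state would be early does not hold: judged by how far the bond changes have come, the transition state is central.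

How high is the top? The path itself has a 6.9 kcal/mol barrier in electronic energy above the minimum at the reactant end of the path at B3LYP-D3(BJ)/def2-SVP in the gas phase. A single point on the same geometries yields an 8.6 kcal/mol barrier in electronic energy above the minimum at the reactant end of the path at ωB97M-V/def2-TZVP//B3LYP-D3(BJ)/def2-SVP in the gas phase. The blind forecast of 8.0 kcal/mol for the barrier in electronic energy above the minimum at the reactant end of the path at B3LYP-D3(BJ)/def2-SVP in the gas phase was 1.1 kcal/mol too high, which counts as a hit.

Then look at the same two atoms close to the product end of the stretch, where the five-membered ring is what remains of the skeleton. There, 98% into the stretch of the path in which the bonds change, the electronic energy at B3LYP-D3(BJ)/def2-SVP in the gas phase stands at 0.3 kcal/mol above the minimum at the reactant end of the path; C4-N6 is 1.97 Å long (bond order 0.15).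

Last thing to note, the way the bond changes are spread over the path: the blind forecast that the path would run in one stage holds: along the path the bonds change in one stage.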